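In the nitrone `[CH2:9]=[N+:4]([O-:3])C1CC1`, N4 bears a cyclopropyl group, is double-bonded to the methylene carbon C9 and carries the positive formal charge, while the oxygen O3 bonded to it carries the negative one. In `COC(=O)[C:8]#[N:6]`, the cyano carbon C8 is bonded directly to the carbonyl carbon of a methyl ester group, and the cyano nitrogen N6 is terminal, with no other substituent. The step as drawn is `C1CC1[N+:4](=[CH2:9])[O-:3].COC(=O)[C:8]#[N:6]>>COC(=O)[C:8]1=[N:6][CH2:9][N:4](C2CC2)[O:3]1`. As drawn, from left to right, this step is a 1,3-dipolar cycloaddition of a nitrone to a cyano group. Two bonds form: C9-N6 joins the methylene end of the nitrone to the cyano nitrogen, and O3-C8 joins the nitrone oxygen to the cyano carbon. C9-N4 drops to a single bond, and N6-C8 drops to a double bond. The product `COC(=O)[C:8]1=[N:6][CH2:9][N:4](C2CC2)[O:3]1` has no formal charge on N4 or O3, and its five-membered ring runs O3, C8, N6, C9, N4. No structure was relaxed in a solvent model: each such model acts on the gas-phase geometries as they are; the barriers told here are electronic energies, all at B3LYP-D3(BJ)/def2-SVP; barriers are heights above the separated molecules. This step's barrier stands at 6.1 kcal/mol in the gas phase and at 7.6 kcal/mol in a conductor-like polarizable continuum model of toluene, and the shift is +1.5 kcal/mol. In the class as counted, 56 steps, the shift of the barrier has +2.2 kcal/mol as its median and +0.9 kcal/mol to +3.3 kcal/mol as the span of eight in ten; this step is one of the counted; it lies within that span. For a further step that belongs to this class, add 2.2 kcal/mol to the value in the gas phase, and the result estimates that step's barrier in the conductor-like model of toluene; the margin on that is 1.3 kcal/mol, the span's greatest distance from the median; the margin takes up the spread of the shift: how near a continuum model comes to a real solvent is another matter; at 1.3 kcal/mol the margin is over half of the median's 2.2 kcal/mol: the rule says which way the barrier shifts rather than how far. On the present step 6.1 kcal/mol plus 2.2 kcal/mol comes out at 8.3 kcal/mol; computed in the conductor-like model of toluene, the barrier is 7.6 kcal/mol, so that 0.7 kcal/mol lies between the two, inside the margin; with nothing added the gap would be 1.5 kcal/mol.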